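`C[C:3](=O)[O:6]/[CH:9]=[CH:1]\[C:5](c1cccc(F)c1)=[O:8]>>C[C:3](=O)[O:8]/[C:5](c1cccc(F)c1)=[CH:1]\[CH:9]=[O:6]`

`C[C:3](=O)[O:6]/[CH:9]=[CH:1]\[C:5](c1ccccn1)=[O:8]>>C[C:3](=O)[O:8]/[C:5](c1ccccn1)=[CH:1]\[CH:9]=[O:6]`

As drawn, from left to right, either reaction is a 1,5-shift of an acyl group between the two oxygens of an enol ester of a 1,3-dicarbonyl compound.

What stays the same in the 3-fluorophenyl member and the 2-pyridyl member is the whole reacting chain. Each reactant is an enol acetate: the acetyl carbon C3 sits on the enol oxygen O6, O6 sits on C9, C9 is double-bonded to C1, and C1 is joined to the ketone carbon C5, which carries the carbonyl oxygen O8.

The drawn bond changes are identical in the two reactions. O8-C3 forms and O6-C3 breaks, so the acetyl group ends up on the other oxygen. Along the chain, C5-C1 rises to a double bond, C9-O6 rises to a double bond, O8-C5 drops to a single bond and C1-C9 drops to a single bond.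

The one change is the group on C5. The 3-fluorophenyl member has a benzene ring there, with a fluorine atom on a meta carbon of the ring. The 2-pyridyl member has a pyridine ring, attached through the ring carbon next to the nitrogen. C5 is an end of neither O8-C3 nor O6-C3. It is bonded to O8, the atom that takes up the acetyl group, so the ring stands one atom away from that new bond.

Each product is again an enol acetate: the acetyl group sits on O8, O8 sits on C5, C5 is double-bonded to C1, and C1 is joined to C9, now an aldehyde carbon carrying O6.

A barrier means, for both members, the height above the reactant at its lowest located minimum; no lower barrier is named where the two lie within 1.0 kcal/mol; each structure is the one optimised in the gas phase, with the solvent model added by a single-point calculation; the kind of energy and the level stay the same throughout: electronic energy, at B3LYP-D3(BJ)/def2-SVP.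

In the gas phase one finds a barrier of 13.4 kcal/mol for the 3-fluorophenyl member and of 14.4 kcal/mol for the 2-pyridyl member: 1.0 kcal/mol apart, and so too close to call.

The 3-fluorophenyl member comes to a barrier of 14.4 kcal/mol in a conductor-like polarizable continuum model of acetonitrile, the 2-pyridyl member to one of 15.5 kcal/mol: the 3-fluorophenyl member has the lower barrier, by 1.1 kcal/mol.

Set against the gas phase, the conductor-like model of acetonitrile moves the 3-fluorophenyl member's barrier by +1.0 kcal/mol and the 2-pyridyl member's by +1.1 kcal/mol; with its sign, as the 2-pyridyl member's barrier less the 3-fluorophenyl member's, the gap reads +1.0 kcal/mol and then +1.1 kcal/mol: a move of 0.1 kcal/mol.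

Taking the counted pairs of the class together, 311 pairs of 235 reactions, barriers move by 0.5 kcal/mol in the median, gaps by 0.3 kcal/mol, each taken without its sign; in eight of ten pairs the gap moves by 0.8 kcal/mol at most; 175 of the pairs have a gap that is called in the gas phase: in the conductor-like model of acetonitrile the order is kept in 149 of these, turned round in none and too close to call in 26; this pair is among those counted.

Where a further pair of the class comes in, carry the gap over from the gas phase to the conductor-like model of acetonitrile unchanged and allow 0.8 kcal/mol, which covers eight cases of ten; the barriers themselves move somewhat further: 0.5 kcal/mol in the median against 0.3 kcal/mol, less than twice as far; these numbers are on the change of medium alone, not on how true the continuum model is.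

For this pair the gap's move is 0.1 kcal/mol: within the 0.8 kcal/mol that covers eight cases of ten; the order of the two is too close to call in the gas phase and called in the conductor-like model of acetonitrile, with the 3-fluorophenyl member the lower.

How often such an estimate holds was counted on some computed cases of the class; for further cases it may hold less often.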